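In `CC[S@@:7](=O)[O:9][CH2:3][C:4]#[C:5]c1ccc([N+](=O)[O-])cc1` the sulfur S7 carries an ethyl group and an oxo oxygen, and it is joined through O9 to the methylene carbon C3. C3 stands next to the alkyne carbon C4, and the other alkyne carbon, C5, bears a phenyl ring with a nitro group in the para position. S7 and C5 are not bonded on the left.

The step as drawn is `CC[S@@:7](=O)[O:9][CH2:3][C:4]#[C:5]c1ccc([N+](=O)[O-])cc1>>CC[S@@:7](=O)(=[O:9])[C:5](c1ccc([N+](=O)[O-])cc1)=[C:4]=[CH2:3]`. The step drawn here, read from left to right, is a [2,3] rearrangement of a propargyl sulfinate to an allenyl sulfone.

What has to change? One bond forms, C5-S7, and one breaks, C3-O9. O9 stays on S7, and O9-S7 rises to a double bond. C4-C3 also rises to a double bond, while C5-C4, triple on the left, is drawn double on the right. Does the new bond to sulfur run ahead of the loss of the old bond to oxygen, or do the two keep pace?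

At the transition state the reacting atoms form a ring of five atoms: S7, O9, C3, C4 and C5. The optimised saddle point has C5-S7 at 1.98 Å and C3-O9 at 1.56 Å at the transition state. The two ends of the path supply the yardsticks, with a C5-S7 distance of 1.83 Å at the product end of the path and a C3-O9 distance of 1.43 Å at the reactant end of the path.

Distances alone leave the comparison open, and bond orders can put both bonds on one scale. By bond order is meant the Wiberg bond order in the IAO basis, by charge the IAO charge, at B3LYP-D3(BJ)/def2-SVP. How far has each bond come? C5-S7 has made 80% of its change in bond order at the transition state, and C3-O9 has made 21% of its change in bond order. C5-S7 is further along than C3-O9 at the transition state. The two forming and breaking bonds have made 51% of their change in bond order on average at the transition state, with a synchronicity of 0.41 at the transition state.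

And the carbon chain between the reacting ends? The saddle point has a bond order of 1.18 for C4-C3 at the transition state and a bond order of 1.98 for C5-C4.

Where does this point lie between reactant and product? The transition state is central.

Where does the charge go as S7 and C5 meet? S7 carries 1.22 e on S7 at the reactant end of the path and 1.62 e on S7 at the transition state. C5 carries -0.04 e on C5 at the reactant end of the path and -0.19 e on C5 at the transition state.

How high is the climb to this saddle point? Energies are given in free energy (low modes after Grimme, 1 atm) at PBE0-D3(BJ)/def2-TZVP//B3LYP-D3(BJ)/def2-SVP in the gas phase, unless something else is named, and a barrier is counted from the minimum at the reactant end of the path. The calculation gives a barrier of 22.4 kcal/mol in free energy (low modes after Grimme, 1 atm) above the minimum at the reactant end of the path at PBE0-D3(BJ)/def2-TZVP//B3LYP-D3(BJ)/def2-SVP in the gas phase.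

And where does the step end? The allenyl sulfone stands at a reaction energy in free energy (low modes after Grimme, 1 atm) between the minima at the two ends of the path at PBE0-D3(BJ)/def2-TZVP//B3LYP-D3(BJ)/def2-SVP in the gas phase that comes to -15.1 kcal/mol.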